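`C[CH:6]([NH:3][NH:2]N)[CH3:5]`

Three bonds have to be accounted for before any energy is worth asking about. C6-C5 breaks. N2-H2 breaks. C5-H2 forms. Written with its labels, the step is `C[CH:6]([NH:3][NH:2]N)[CH3:5]>>C[CH-:6]/[NH+:3]=[N:2]/N.[CH4:5]`.

What do the drawn structures say? In `C[CH:6]([NH:3][NH:2]N)[CH3:5]` the carbon C6 carries two methyl groups, one of them C5, and is bonded to N3. N3 is bonded to N2, and N2 holds H2 and a terminal amino group. The methyl carbon C5 leaves C6 and takes H2 from N2, so methane, `C`, is set free. What remains is `C[CH-:6]/[NH+:3]=[N:2]/N`, drawn with a negative formal charge on C6, a positive one on N3, and a double bond between N3 and N2.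

What must be fixed before a barrier can be quoted at all? The convention has to be fixed: what follows is electronic energy at B3LYP-D3(BJ)/def2-SVP in the gas phase wherever nothing else is named, with each barrier counted from the minimum at the reactant end of the path. The saddle point and the minima on both sides of it were optimised there, and the other two levels are single points on those structures.

How high is the saddle point above the reactant minimum, and how does the answer depend on the level that is asked? For this methyl loss, the barrier in electronic energy above the minimum at the reactant end of the path in the gas phase, always with the saddle point and the minima on both sides as optimised at B3LYP-D3(BJ)/def2-SVP, comes to 68.4 kcal/mol at B3LYP-D3(BJ)/def2-SVP, 75.8 kcal/mol at M06-2X/def2-TZVP and 76.0 kcal/mol at ωB97M-V/def2-TZVP.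

What does the step cost between its two end minima? At the geometry's own level the calculation finds a reaction energy of 29.3 kcal/mol in electronic energy between the minima at the two ends of the path at B3LYP-D3(BJ)/def2-SVP in the gas phase. The next level returns a reaction energy of 33.7 kcal/mol in electronic energy between the minima at the two ends of the path at M06-2X/def2-TZVP//B3LYP-D3(BJ)/def2-SVP in the gas phase. The third yields a reaction energy of 34.2 kcal/mol in electronic energy between the minima at the two ends of the path at ωB97M-V/def2-TZVP//B3LYP-D3(BJ)/def2-SVP in the gas phase.

How large is the difference in barrier against the geometry's own level, and in which direction? Taking the levels in the same order, in electronic energy in the gas phase, the change from B3LYP-D3(BJ)/def2-SVP to M06-2X/def2-TZVP//B3LYP-D3(BJ)/def2-SVP raises the barrier, counted from the minimum at the reactant end of the path, by 7.4 kcal/mol. For the remaining level, in electronic energy in the gas phase, the change from B3LYP-D3(BJ)/def2-SVP to ωB97M-V/def2-TZVP//B3LYP-D3(BJ)/def2-SVP raises the barrier, counted from the minimum at the reactant end of the path, by 7.6 kcal/mol.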